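`COC(=O)[C:5]1=[C:8](C(F)(F)F)[C@:6]2(Cl)[C:10](=O)[O:11][C@H:2]1[CH:9]=[CH:4]2`

I start with what sits on each atom. C6 carries a chlorine and is joined to C8, which bears the trifluoromethyl group. C2 carries a single hydrogen and is joined to C5, which bears the ester group. C10 is a carbonyl carbon, and O11 links it to C2. C6 also connects to C4, and C2 to C9, with a double bond between C4 and C9. Here is the step as drawn: `COC(=O)[C:5]1=[C:8](C(F)(F)F)[C@:6]2(Cl)[C:10](=O)[O:11][C@H:2]1[CH:9]=[CH:4]2>>O=[C:10]=[O:11].COC(=O)[c:5]1[cH:2][cH:9][cH:4][c:6](Cl)[c:8]1C(F)(F)F`. The step drawn here, read from left to right, is a retro-Diels-Alder loss of carbon dioxide from the bicyclic adduct of a 2-pyrone and an alkyne. Two bonds break: C6-C10 and C2-O11. C10 and O11 leave as carbon dioxide. The carbons left behind make a benzene ring, with the chlorine, the trifluoromethyl group and the ester group still in place.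

Now what one would expect from this. The forecaster reasoned that the gain of the benzene ring would make the step strongly downhill. It concluded that the transition state should be early. The forecaster expected a single stage with no intermediate. The forecaster thought that C6-C10 should change before C2-O11. It argued that a bond to a carbonyl carbon should be weak. The chlorine lone pairs and the neighbouring alkene should support whatever develops at C6. The carbon-oxygen bond should keep some strength, since the oxygen lone pair would stay partly conjugated with the carbonyl. The forecaster judged that the ester group, the trifluoromethyl group and the pull toward the benzene ring should hold the barrier down.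

I turn to the calculation. The level is B3LYP-D3(BJ)/def2-SVP in the gas phase and the energies are given in electronic energy, unless something else is named; a barrier is counted from the minimum at the reactant end of the path. The bond orders are of Wiberg's kind, in the IAO basis. The two bonds to watch are C6-C10 and C2-O11. 1% into the stretch of the path in which the bonds change, the electronic energy at B3LYP-D3(BJ)/def2-SVP in the gas phase stands at 3.4 kcal/mol above the minimum at the reactant end of the path; C6-C10 is 1.62 Å long (bond order 0.83), C2-O11 is 1.54 Å long (0.84).

Where does the transition state lie? The transition state comes at 36% of the stretch of the path in which the bonds change. On its position, the blind forecast that the transition state would be early does not hold: the two breaking bonds have made 42% of their change in bond order at the transition state, on average: by that measure (under 40% early, over 60% late) it is central; where it lies on the way, in per cent of the stretch, is another measure.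

How high is the climb? The calculation finds a 20.9 kcal/mol barrier in electronic energy above the minimum at the reactant end of the path at ωB97M-V/def2-TZVP//B3LYP-D3(BJ)/def2-SVP in the gas phase. Beside it stands a 15.8 kcal/mol barrier in electronic energy above the minimum at the reactant end of the path at B3LYP-D3(BJ)/def2-SVP in the gas phase. The blind forecast of 28.0 kcal/mol for the barrier in electronic energy above the minimum at the reactant end of the path at B3LYP-D3(BJ)/def2-SVP in the gas phase was 12.2 kcal/mol too high.

Do C6-C10 and C2-O11 change in sequence? The blind forecast that C6-C10 would change before C2-O11 along the path has the numbers leaning against it: they put C2-O11 ahead, though not by enough on every measure for a firm call. The forecast that the path would run in one stage holds: along the path the bonds change in one stage.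

Next I read C6-C10 and C2-O11 once more. 52% into the stretch of the path in which the bonds change, the electronic energy at B3LYP-D3(BJ)/def2-SVP in the gas phase stands at 11.6 kcal/mol above the minimum at the reactant end of the path; C6-C10 is 2.01 Å long (bond order 0.35), C2-O11 is 1.96 Å long (0.29). At 52% of that stretch the path is not yet at its end: the energy there lies 68.3 kcal/mol above the minimum at the product end of the path. The step comes out at a -56.7 kcal/mol reaction energy in electronic energy between the minima at the two ends of the path at B3LYP-D3(BJ)/def2-SVP in the gas phase.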